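Look at the board and read the groups off the drawing before you think about anything else. Here is the first partner, `COC(=O)C[C:6]#[N+:7][S-:2]`. You see a chain that ends in S2, with a formal minus charge, bonded to N7, with a formal plus charge, and N7 is tied to C6 by a triple bond. C6 carries a methylene group, and that methylene carries a methyl ester. Here is the second partner, `C=CC[CH:4]=[CH2:1]`. It has two terminal double bonds linked through one methylene group. Take the double bond labelled C4 and C1. C1 is a bare methylene end, and C4 carries one hydrogen and the allyl group.

Which bonds have to change? The two ends of the first partner, C6 and S2, must each find one end of that double bond, and there are two ways to pair them. One way is the substituted carbon at carbon path: `COC(=O)C[C:6]#[N+:7][S-:2].C=CC[CH:4]=[CH2:1]>>C=CC[C@@H:4]1[C:6](CC(=O)OC)=[N:7][S:2][CH2:1]1`. C6-C4 forms and S2-C1 forms, giving `C=CC[C@H]1CSN=C1CC(=O)OC`. The other way is the substituted carbon at sulfur path: `COC(=O)C[C:6]#[N+:7][S-:2].C=CC[CH:4]=[CH2:1]>>C=CC[C@@H:4]1[S:2][N:7]=[C:6](CC(=O)OC)[CH2:1]1`. C6-C1 forms and S2-C4 forms, giving `C=CC[C@H]1CC(CC(=O)OC)=NS1`. Each product holds a five-membered ring, with sulfur and nitrogen side by side and the allyl group still in place. In both, the carbon-nitrogen bond goes from triple to double as drawn, and the old carbon-carbon double bond goes to a single bond.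

What could you foresee from the drawing alone? We have a blind forecast to go by. The forecaster reasoned that the alkyl group on C4 would raise the occupied orbital of the double bond and concentrate it on C1. It thought that C6 would be the electrophilic end of the first partner, with its unoccupied orbital mainly on carbon. The forecaster argued that matching these large lobes would bond C6 to C1 and leave S2 to close onto C4. It thought that the long bonds of sulfur would tolerate a substituted partner well. The forecaster expected that the substituted carbon at sulfur path would have the lower barrier. It reasoned that the double bond was not strongly polarized and that the preference would be moderate.

Energies are given in electronic energy at ωB97M-V/def2-TZVP//B3LYP-D3(BJ)/def2-SVP in the gas phase, unless something else is named, and a barrier is counted from the separated molecules. The blind forecast that the substituted carbon at sulfur path would have the lower barrier holds: the barrier in electronic energy above the separated molecules at ωB97M-V/def2-TZVP//B3LYP-D3(BJ)/def2-SVP in the gas phase on the substituted carbon at sulfur path, 6.0 kcal/mol, is lower than that on the substituted carbon at carbon path, 8.4 kcal/mol. Now the size of the split. The blind forecast of 2.5 kcal/mol for the gap by which the substituted carbon at sulfur path would lie below the other, both barriers taken in electronic energy above the separated molecules at ωB97M-V/def2-TZVP//B3LYP-D3(BJ)/def2-SVP in the gas phase, came out 0.1 kcal/mol too large, which counts as a hit.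

Where does that leave the fork? The substituted carbon at sulfur path is favoured over the substituted carbon at carbon path, of the paths computed, and the barrier in electronic energy above the separated molecules at ωB97M-V/def2-TZVP//B3LYP-D3(BJ)/def2-SVP in the gas phase of the substituted carbon at sulfur path lies 2.4 kcal/mol below that of the substituted carbon at carbon path. Here is a second pair of barriers for you to hold beside those. The barrier in electronic energy above the separated molecules at B3LYP-D3(BJ)/def2-SVP in the gas phase on the substituted carbon at carbon path, 2.8 kcal/mol, is higher than that on the substituted carbon at sulfur path, -0.2 kcal/mol. And what about the far end of each path, the two rings you saw drawn? The reaction energy in electronic energy between the separate, relaxed molecules of the two sides at ωB97M-V/def2-TZVP//B3LYP-D3(BJ)/def2-SVP in the gas phase on the substituted carbon at carbon path, -55.6 kcal/mol, is higher than that on the substituted carbon at sulfur path, -57.8 kcal/mol.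

Now step inside the transition states. What do they share? The bond orders are of Wiberg's kind, in the IAO basis and the charges are IAO charges, at B3LYP-D3(BJ)/def2-SVP. The transition state is early in both paths, and the two paths are about the same in the mean share of their change in bond order that the two forming bonds have made and the charge on C6, all at the transition state. Spend your attention now on what differs. What about the synchronicity of the two forming bonds? The synchronicity at the transition state of the substituted carbon at sulfur path, 0.90, is smaller than that at the transition state of the substituted carbon at carbon path, 0.98.

Take the two carbons of the old double bond next, one path at a time. You find a charge of -0.16 e on C4 at the transition state of the substituted carbon at carbon path, beside a charge of -0.28 e on C1. The other path has a charge of -0.10 e on C4 at the transition state of the substituted carbon at sulfur path, beside a charge of -0.32 e on C1. That leaves the sulfur atom. The charge on S2 at the transition state of the substituted carbon at carbon path, 0.02 e, is more positive than that at the transition state of the substituted carbon at sulfur path, -0.03 e. Does the charge on S2 go along with the barrier here?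

In this pair the lower barrier in electronic energy above the separated molecules at ωB97M-V/def2-TZVP//B3LYP-D3(BJ)/def2-SVP in the gas phase goes with the more negative charge on S2 at the transition state.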